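Let us look at what is drawn: `c1ccc(-[c:7]2nc[cH:3][n:5][n:1]2)cc1.C1CC1[C:8]#[CH:2]>>c1ccc(-[c:7]2nc[cH:3][cH:2][c:8]2C2CC2)cc1.[N:5]#[N:1]`. On the left stands a six-membered ring with three nitrogens. C7 carries the phenyl group and has N1 as a neighbour; C3 carries a hydrogen and has N5 as a neighbour, and N1 and N5 are bonded to each other. The alkyne brings a cyclopropyl group on C8 and a hydrogen on C2.

Now we read the changes off the two sides. The carbon with the phenyl group meets the carbon with the cyclopropyl group, so C7-C8 forms. C3-C2 forms between the two carbons that carry hydrogen. C7-N1 and N5-C3 break, and N1 and N5 leave as dinitrogen. What remains is a six-membered ring with one nitrogen.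

The saddle point and the minima on both sides were optimised at B3LYP-D3(BJ)/def2-SVP in the gas phase, and the other levels are single points on those structures. The step drawn here, read from left to right, is a Diels-Alder reaction of a triazine or pyridazine with an alkyne in which dinitrogen leaves in the same kinetic step. From the saddle point the path followed at this level leads down to the aromatic ring and N2 and passes the bicyclic adduct's geometry without stopping at a minimum.

So we have two open questions on the board. How high is the barrier at each level? And what reaction energy does each level give? Energies are given in electronic energy at B3LYP-D3(BJ)/def2-SVP in the gas phase, unless something else is named, and a barrier is counted from the separated molecules. Our starting figure is a barrier of 18.1 kcal/mol in electronic energy above the separated molecules at B3LYP-D3(BJ)/def2-SVP in the gas phase. Next on the board we write a barrier of 29.5 kcal/mol in electronic energy above the separated molecules at B3LYP/def2-SVP//B3LYP-D3(BJ)/def2-SVP in the gas phase. Then we turn to a different functional and basis set, and there we find a barrier of 23.5 kcal/mol in electronic energy above the separated molecules at M06-2X/def2-TZVP//B3LYP-D3(BJ)/def2-SVP in the gas phase.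

Now the two reactants against the two products. We begin this list with a -92.7 kcal/mol reaction energy in electronic energy between the separate, relaxed molecules of the two sides at B3LYP-D3(BJ)/def2-SVP in the gas phase. Beneath it we write a -87.4 kcal/mol reaction energy in electronic energy between the separate, relaxed molecules of the two sides at B3LYP/def2-SVP//B3LYP-D3(BJ)/def2-SVP in the gas phase. The list closes with a -94.6 kcal/mol reaction energy in electronic energy between the separate, relaxed molecules of the two sides at M06-2X/def2-TZVP//B3LYP-D3(BJ)/def2-SVP in the gas phase.

What remains is the difference between each barrier and the one at the level of the geometry. Taking the levels in the same order, in electronic energy in the gas phase, the change from B3LYP-D3(BJ)/def2-SVP to B3LYP/def2-SVP//B3LYP-D3(BJ)/def2-SVP raises the barrier, counted from the separated molecules, by 11.4 kcal/mol. And for the last of them, in electronic energy in the gas phase, the change from B3LYP-D3(BJ)/def2-SVP to M06-2X/def2-TZVP//B3LYP-D3(BJ)/def2-SVP raises the barrier, counted from the separated molecules, by 5.4 kcal/mol.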